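The ring of four atoms in which the bonds change at the saddle point belongs to this reaction: `[H]/N=[CH:6]\[N:4](C)[CH2:3][CH:2]=O>>C[N:4]=[CH2:3].[H]/N=[CH:6]\[CH:2]=O`. The steps classed with this one are steps that start from one molecule, taken from two public data sets and computed anew; they share one pattern of bonds with it: a carbon-carbon bond forms, a carbon-carbon bond breaks, a carbon-nitrogen bond breaks and a carbon-nitrogen single bond becomes a double bond. Of a structure only the changing bonds, and which of them have an atom in common, decide on membership; 10 non-hydrogen atoms is the largest member's size.

The starting material is one open-chain molecule, `[H]/N=[CH:6]\[N:4](C)[CH2:3][CH:2]=O`, with an aldehyde at one end and a carbon-nitrogen double bond at the other. C2 is the aldehyde carbon: it carries one hydrogen and a double bond to oxygen. Its only carbon neighbour is C3, a methylene carbon with two hydrogens. C3 is bonded to N4, a nitrogen with three carbon neighbours: C3, a methyl group and C6. C6 carries one hydrogen and a double bond to a nitrogen that bears a hydrogen of its own. C6 and C2 share no bond in this molecule. In the step, C6-C2 forms, C3-C2 breaks, N4-C6 breaks and C3-N4 rises to a double bond. The one molecule gives two. The first is the small imine `[CH2:3]=[N:4]C`, in which C3 has its new double bond to N4. The second is `[H]/N=[CH:6]\[CH:2]=O`, in which the new C6-C2 bond joins the imine carbon directly to the aldehyde carbon.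

Both barriers count from the minimum at the reactant end of the path, at B3LYP-D3(BJ)/def2-SVP in the gas phase, with geometries and harmonic frequencies of that level; in this class one molecule passes through the saddle point. Zero-point energy is what a molecule's vibrations keep at absolute zero; a barrier takes in its change from starting point to saddle point. This step has an electronic barrier of 98.7 kcal/mol; with zero-point energy it stands at 95.9 kcal/mol: a correction of -2.8 kcal/mol. 151 steps counted for the class: a median correction of -3.2 kcal/mol, four in five between -4.2 kcal/mol and -2.4 kcal/mol; this step's correction lies inside that range. A margin of 1.0 kcal/mol around the electronic barrier less 3.2 kcal/mol took in at least four in five of these steps: keep it for a further step. The rule's answer for this step is 95.5 kcal/mol, the calculated barrier 95.9 kcal/mol; they part by 0.4 kcal/mol: inside the margin.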